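`C[CH2:6][OH:8].C[C:1](C)=[N:7]c1c(F)c(F)c(F)c(F)c1F`

Two molecules meet in each of these reactions: ethanol, `CCO`, and an imine whose carbon C1 carries two methyl groups. In one member of the pair the group on the imine nitrogen N7 is pentafluorophenyl, a ring bonded to N7 through one ring carbon, with a fluorine on each of the other five: `C[CH2:6][OH:8].C[C:1](C)=[N:7]c1c(F)c(F)c(F)c(F)c1F>>C[CH:6]=[O:8].C[CH:1](C)[NH:7]c1c(F)c(F)c(F)c(F)c1F`. In the other member the group is methoxymethyl, a methylene carbon bonded to N7 and to a methoxy oxygen: `C[CH2:6][OH:8].COC[N:7]=[C:1](C)C>>C[CH:6]=[O:8].COC[NH:7][CH:1](C)C`. Two bonds form and two break as drawn. H6-C1 forms and H8-N7 forms, while H6-C6 breaks and O8-H8 breaks. The two hydrogens leave ethanol from C6 and from O8, and they arrive on C1 and N7 of the imine. The changed group sits directly on N7, an atom that gains a bond, and one bond away from C1, which gains one as well.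

The forecaster reasoned that the pentafluorophenyl ring would pull electron density out of the carbon-nitrogen double bond and would make C1 a much better hydride acceptor. It reasoned that the ring could also spread the negative charge arriving on N7. The forecaster thought that the methoxymethyl group would leave C1 only moderately electrophilic. The forecaster argued that the reduced basicity of N7 would count against the proton transfer, but that the hydride-like transfer to carbon would be the harder part. The forecaster concluded that the pentafluorophenyl member would have the lower barrier, and it guessed a definite size for the gap between the two members.

Unless something else is named, an energy here is an electronic energy at ωB97M-V/def2-TZVP on geometries from B3LYP-D3(BJ)/def2-SVP in the gas phase and a barrier is counted from the separated molecules. The blind forecast that the pentafluorophenyl member would have the lower barrier does not hold: the barrier in electronic energy above the separated molecules at ωB97M-V/def2-TZVP//B3LYP-D3(BJ)/def2-SVP in the gas phase for the methoxymethyl member, 27.0 kcal/mol, is lower than that for the pentafluorophenyl member, 32.6 kcal/mol. On the size of the difference, the blind forecast of 3.0 kcal/mol for the gap by which the pentafluorophenyl member would lie below the other, both barriers taken in electronic energy above the separated molecules at ωB97M-V/def2-TZVP//B3LYP-D3(BJ)/def2-SVP in the gas phase, came out 8.6 kcal/mol too large. Between the two members, the barrier in electronic energy above the separated molecules at ωB97M-V/def2-TZVP//B3LYP-D3(BJ)/def2-SVP in the gas phase of the pentafluorophenyl member lies 5.6 kcal/mol above that of the methoxymethyl member.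

Each transition state can now be taken bond by bond. The bond orders are of Wiberg's kind, in the IAO basis and the charges are IAO charges, at B3LYP-D3(BJ)/def2-SVP. The changed group stands on N7, and the bond forming at that atom is H8-N7. The two members are about the same in the share of its change in bond order that H8-N7 has made, the charge on H6, the charge on H8, the charge on C1 and the charge on N7, all at the transition state. The hydrogen H8 arrives from O8. At that oxygen, the share of its change in bond order that O8-H8 has made at the transition state of the pentafluorophenyl member, 60%, is smaller than that at the transition state of the methoxymethyl member, 66%. The hydrogen H6 passes from C6 to C1. At the receiving carbon, the share of its change in bond order that H6-C1 has made at the transition state of the methoxymethyl member, 30%, is smaller than that at the transition state of the pentafluorophenyl member, 38%. At the carbon it departs from, the share of its change in bond order that H6-C6 has made at the transition state of the pentafluorophenyl member, 41%, is larger than that at the transition state of the methoxymethyl member, 33%.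

Each member's own sequence of bonds comes next. At the transition state of the pentafluorophenyl member, H6-C1 is less advanced than H8-N7, and H8-N7 and O8-H8 are about equally far along at the transition state of the pentafluorophenyl member. H6-C6 and H6-C1 are about equally far along at the transition state of the pentafluorophenyl member. At the transition state of the methoxymethyl member, H6-C1 is less advanced than H8-N7, and at the transition state of the methoxymethyl member, O8-H8 and H8-N7 are about equally far along. H6-C6 and H6-C1 are about equally far along at the transition state of the methoxymethyl member. Along the path as a whole, the transition state is central in both members. For the products of the step, the reaction energy in electronic energy between the separate, relaxed molecules of the two sides at ωB97M-V/def2-TZVP//B3LYP-D3(BJ)/def2-SVP in the gas phase for the methoxymethyl member, -5.7 kcal/mol, and that for the pentafluorophenyl member, -5.2 kcal/mol, are about the same.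

C6 and O8, the two atoms of ethanol that stay bonded to each other, remain to be looked at. The charge on C6 at the transition state of the methoxymethyl member, 0.09 e, is more negative than that at the transition state of the pentafluorophenyl member, 0.12 e, and the charge on O8 at the transition state of the pentafluorophenyl member, -0.52 e, is more positive than that at the transition state of the methoxymethyl member, -0.56 e. Does the charge on O8 at the transition state go along with the barrier in this pair?

In this pair the lower barrier in electronic energy above the separated molecules at ωB97M-V/def2-TZVP//B3LYP-D3(BJ)/def2-SVP in the gas phase goes with the more negative charge on O8 at the transition state.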